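What has to be made and broken in the step `CS[C:9](=[S:5])[O:1][CH2:3][CH2:7]C(=O)N(C)C>>CS[C:9]([SH:5])=[O:1].CN(C)C(=O)[CH:7]=[CH2:3]`, and what stands on each side of it?

As drawn, from left to right, this step is a Chugaev elimination.

H7-S5 is the one new bond on the product side, and H7-C7 and C3-O1 are the two that are gone. The reactant side is one molecule, `CS[C:9](=[S:5])[O:1][CH2:3][CH2:7]C(=O)N(C)C`. In it, O1 links the thiocarbonyl carbon C9 to the methylene carbon C3, and C3-O1 is the link that is lost. S5 is the thiocarbonyl sulfur, the atom that takes up H7. H7 stands on C7, and the dimethylamide group stands on that same carbon. The methylthio group stands on C9. At the transition state the reacting atoms form a ring of six atoms: H7, S5, C9, O1, C3 and C7.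

The product side is two molecules. One is `CS[C:9](=[O:1])[SH:5]`, which holds C9, O1, S5 and H7. S5 carries the former H7 as a thiol group there, C9-S5 drops to a single bond, and O1-C9 rises to a double bond. The other is `[CH2:3]=[CH:7]C(=O)N(C)C`, which holds C3 and C7. C7-C3 rises to a double bond, making this molecule an alkene with a methylene end at C3 and the dimethylamide group at C7.

The two reaction energies told here are taken between the separate, relaxed molecules of the two sides, as the product side's energy less the reactant side's; everything here is at B3LYP-D3(BJ)/def2-SVP in the gas phase, the geometries and harmonic frequencies too; the class is one in which one molecule becomes two.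

A correction of -5.5 kcal/mol leads from this step's reaction energy of 15.3 kcal/mol in electronic energy to 9.8 kcal/mol with zero-point energy.

Zero-point energy is what vibrations hold even at absolute zero; one molecule ends as two, so some vibrations have turned into free motion, and the product side holds less zero-point energy.

Across all classes, over 8,144 computed steps in which one molecule becomes two (none larger than 24 non-hydrogen atoms), the median correction is -3.8 kcal/mol, four in five from -5.0 kcal/mol to -2.4 kcal/mol; a step of an unknown class can go by this: take 3.8 kcal/mol off its electronic reaction energy, give or take 1.4 kcal/mol.

The 152 steps counted for this class have their median correction at -5.0 kcal/mol, and four in five of the corrections lie between -5.5 kcal/mol and -4.5 kcal/mol; this step's own correction lies at the lower end of that range.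

With the class known, take 5.0 kcal/mol off a further step's electronic reaction energy to get the one with zero-point energy, with a margin of 0.5 kcal/mol, as far as that range reaches from the median; the two margins come from how far the corrections scatter; the error of the level itself is in neither.

For this step the coarser estimate is 11.5 kcal/mol, the computed value 9.8 kcal/mol: 1.7 kcal/mol away, outside the coarser rule's margin of 1.4 kcal/mol.

The class's rule yields 15.3 kcal/mol less 5.0 kcal/mol, that is 10.3 kcal/mol, and leaves 0.5 kcal/mol to the computed 9.8 kcal/mol: inside the class's margin of 0.5 kcal/mol; the nearer estimate is the class's.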